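Start with the substrate, `C=[CH:4][CH:7](O)[CH2:6][C:5](=O)NN`. C7 carries the hydroxyl group and is bonded to C4, the inner carbon of the vinyl group, and to the methylene C6. C6 in turn is bonded to C5, the carbonyl carbon of the hydrazide group. The products are the enol `O[CH:7]=[CH2:6]` and the unsaturated hydrazide `C=[CH:4][C:5](=O)NN`. Reading one side against the other: C7-C4 breaks, C6-C5 breaks, C5-C4 forms, and C7-C6 rises to a double bond. In plain words, the two middle carbons leave as the enol, and the vinyl group and the hydrazide carbonyl, which they used to hold apart, are joined directly. At the saddle point the four reacting atoms C4, C7, C6 and C5 form a ring of four atoms.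

The saddle point and the minima on both sides were optimised at B3LYP-D3(BJ)/def2-SVP; each other level is a single point on those structures. How high is the climb for such a swap of carbon-carbon bonds, and how does the number read at each of the other levels?

A word on conventions: energies are given in electronic energy at B3LYP-D3(BJ)/def2-SVP in the gas phase, unless something else is named, and a barrier is counted from the minimum at the reactant end of the path. For the step as optimised, the result is a barrier in electronic energy above the minimum at the reactant end of the path at B3LYP-D3(BJ)/def2-SVP in the gas phase that comes to 86.2 kcal/mol. With the dispersion term left out, the calculation gives a barrier in electronic energy above the minimum at the reactant end of the path at B3LYP/def2-SVP//B3LYP-D3(BJ)/def2-SVP in the gas phase that comes to 87.6 kcal/mol. The next level in the series yields a barrier in electronic energy above the minimum at the reactant end of the path at M06-2X/def2-TZVP//B3LYP-D3(BJ)/def2-SVP in the gas phase that comes to 90.4 kcal/mol. The remaining level returns a barrier in electronic energy above the minimum at the reactant end of the path at ωB97M-V/def2-TZVP//B3LYP-D3(BJ)/def2-SVP in the gas phase that comes to 90.0 kcal/mol.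

What of the energy between the two ends of the path? The geometry's own level has a 17.9 kcal/mol reaction energy in electronic energy between the minima at the two ends of the path at B3LYP-D3(BJ)/def2-SVP in the gas phase. The dispersion-free single points show a 16.6 kcal/mol reaction energy in electronic energy between the minima at the two ends of the path at B3LYP/def2-SVP//B3LYP-D3(BJ)/def2-SVP in the gas phase. Then come a 19.0 kcal/mol reaction energy in electronic energy between the minima at the two ends of the path at M06-2X/def2-TZVP//B3LYP-D3(BJ)/def2-SVP in the gas phase and a 19.5 kcal/mol reaction energy in electronic energy between the minima at the two ends of the path at ωB97M-V/def2-TZVP//B3LYP-D3(BJ)/def2-SVP in the gas phase.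

Now the shifts of the barrier against the geometry's own level, in the same order. As for dispersion, at B3LYP-D3(BJ)/def2-SVP, in electronic energy, the D3(BJ) dispersion term lowers the barrier, counted from the minimum at the reactant end of the path, by 1.4 kcal/mol. In electronic energy in the gas phase, the change from B3LYP-D3(BJ)/def2-SVP to M06-2X/def2-TZVP//B3LYP-D3(BJ)/def2-SVP raises the barrier, counted from the minimum at the reactant end of the path, by 4.2 kcal/mol. In electronic energy in the gas phase, the change from B3LYP-D3(BJ)/def2-SVP to ωB97M-V/def2-TZVP//B3LYP-D3(BJ)/def2-SVP raises the barrier, counted from the minimum at the reactant end of the path, by 3.8 kcal/mol.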